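`C[C@:1]1([CH:2]=O)[CH:8]=[CH:4][CH:7]=[C:3]1C1CC1`

Which bonds have to be made and broken here? Find C2-C8 and C2-C1 in the labels of this reaction: `C[C@:1]1([CH:2]=O)[CH:8]=[CH:4][CH:7]=[C:3]1C1CC1>>C[C:1]1=[C:3](C2CC2)[CH:7]=[CH:4][C@@H:8]1[CH:2]=O`. On the left stands a five-membered carbon ring with two double bonds. Going round it, you meet C1, C8, C4, C7 and C3, and then you are back at C1. The double bonds lie between C8 and C4 and between C7 and C3. On the right stands a ring of the same five carbon atoms, with its double bonds between C1 and C3 and between C4 and C7.

The step drawn here, read from left to right, is a [1,5]-sigmatropic shift of an acyl group around a cyclopentadiene ring.

Now take the step atom by atom. What does C1 carry on the left? It has four single bonds: to its ring neighbours C8 and C3, to a methyl group, and to the formyl group, whose carbon is C2. Where does C2 go? It goes to C8, the other ring neighbour of C1 on the side away from C3. The new bond C2-C8 forms and C2-C1 breaks, so the formyl group moves from C1 to the adjacent ring atom. C2 keeps its oxygen and its hydrogen on both sides of the arrow.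

What happens to the ring bonds in the same step? C1-C3 rises to a double bond, and so does C4-C7. C8-C4 drops to a single bond, and so does C7-C3. That makes one bond formed, one broken and four changed in order.

What else sits at the reacting atoms? The methyl group stays on C1 throughout. C3, the neighbour of C1 on the far side from C8, bears a cyclopropyl group on both sides of the arrow. C8 carries one hydrogen on the left, and on the right it carries that hydrogen and the formyl group. C4 and C7 each carry one hydrogen throughout. C1 is drawn as a stereocentre on the left, and C8 is drawn as one on the right.

A bond's progress is the share made of its change in Wiberg bond order from end to end of the path; the energies, electronic, in the gas phase, at B3LYP-D3(BJ)/def2-SVP, count from the minimum at the reactant end of the path. 14.4 kcal/mol up to the saddle point, -0.6 kcal/mol from end to end of the path. The saddle point in numbers: C2-C8 1.83 Å (bond order 0.48) and C2-C1 1.83 Å (bond order 0.47). On the mean the two forming and breaking bonds have come 49% of their way at the saddle point; the 97 steps of its class computed alike show a median of 50%, eight of ten between 48% and 52%: this step lies at the lower edge of that span, within a point of its end. Up to a reaction energy of -1.7 kcal/mol, their median, these steps make up the half with the lower reaction energies, with saddle points at a median of 49%; the other half at 50%: within a point of each other: in this class the two halves do not part; this step is of the half with the higher reaction energies. Beside two other classes computed alike, from the most downhill on, each with its median reaction energy and the median of how far the bonds have come at its saddle points: 151 steps of the kind a 1,3-dipolar cycloaddition of a nitrile imine to an alkyne: -107.7 kcal/mol, 15%; 219 steps of the kind a Diels-Alder reaction of an azine with an alkene: -6.8 kcal/mol, 42%; this step's own class, 97 steps: -1.7 kcal/mol, 50%. Within 2 points of the median of this step's class: there lie eight of ten or more of its steps, and so much a next step of the class has to allow for. At the more reliable ωB97M-V/def2-TZVP the median reaction energy for the Diels-Alder reaction of an azine with an alkene would be about -13 kcal/mol in place of -6.8 kcal/mol.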